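Two bonds have to break in `C[C@@H:6]1[CH:7]=[C:1](F)[CH2:8][S:4]1(=O)=O>>C/[CH:6]=[CH:7]/[C:1](F)=[CH2:8].O=[S:4]=O`: C6-S4 and C8-S4. No bond has to be made between atoms that start apart. The remaining changes lie along the carbon chain: C6-C7 rises to a double bond, C1-C8 rises to a double bond, and C7-C1 drops to a single bond.

What does the starting material contain? `C[C@@H:6]1[CH:7]=[C:1](F)[CH2:8][S:4]1(=O)=O` is a five-membered ring of S4, C6, C7, C1 and C8. S4 carries two doubly bonded oxygen atoms and is joined to C6 and C8. C6 bears a methyl group and a hydrogen, and it is a stereocentre as drawn. C7 bears a hydrogen and is doubly bonded to C1, which bears the fluorine. C8 is a methylene group between C1 and S4.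

Which atoms part company? The two bonds that break are the two bonds from S4 to carbon, so the ring opens at both sides of the sulfur. S4 departs with its two oxygen atoms as sulfur dioxide, `O=S=O`. C6 and C8 are the two ends of the four-carbon unit, and C7 and C1 are its inner atoms.

What remains of the carbon skeleton? The four carbons stay joined as the open diene `[CH2:8]=[C:1](F)/[CH:7]=[CH:6]/C`, with the methyl group on C6 and the fluorine on C1. The ring has one carbon-carbon double bond, and the open chain has two. C8 is now a terminal methylene group. C6 has no stereocentre mark left, and the drawing places the methyl group and C1 on opposite sides of the C6-C7 double bond.

How high is the barrier to this step?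

No structure was relaxed in a solvent: each number there rests on single points at the gas-phase geometries and is set against the gas phase; energies are electronic, at B3LYP-D3(BJ)/def2-SVP, the barrier counted from the minimum at the reactant end of the path; 0.5 kcal/mol or less counts as about the same. The calculation finds a barrier of 18.2 kcal/mol in the gas phase.

In acetonitrile the conductor-like model lowers the barrier by 0.2 kcal/mol and SMD lowers it by 0.3 kcal/mol: both count as about the same as in the gas phase. In toluene the conductor-like model leaves the barrier unchanged to the tenth of a kcal/mol and SMD lowers it by 0.2 kcal/mol: both count as about the same as in the gas phase. Between the two solvents in the conductor-like model the barrier differs by 0.2 kcal/mol, which counts as about the same.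

By charge is meant the IAO charge. The labelled atoms are S4 and the ring carbons C6, C7, C1 and C8; at them C6-S4 and C8-S4 break, C6-C7 and C1-C8 rise to double bonds, and C7-C1 drops to a single bond. The labelled atoms bear 0.58 e less charge, whatever its sign, at the transition state than at the reactant end of the path. Take 100 steps computed alike whose labelled atoms bear over 0.10 e less charge, signs aside, at the transition state: acetonitrile in the conductor-like model lowers the barrier in 31 of them, leaves it about the same in 36 and raises it in 33; this step is among the 36 with about the same barrier; in SMD acetonitrile leaves this step's barrier about the same. This step's gas-phase barrier is better taken from ωB97M-V/def2-TZVP, which on the same geometries gives 31.2 kcal/mol.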